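`C[CH:4]=[C:7]=O.CC(C)OC[CH:9]=[O:1]`

Both reactions start from the same aldehyde, `CC(C)OC[CH:9]=[O:1]`, in which C9 carries the carbonyl oxygen O1 and a side chain with an ether oxygen. The partner is a ketene, a chain of C4, C7 and a terminal oxygen: `C[CH:4]=[C:7]=O` in the methyl member and `O=[C:7]=[CH:4]F` in the fluoro member. The one change is the group on C4, a methyl group or a fluorine atom. That group sits directly on a reacting atom, and C4-C9 forms as a new bond there. The group stands one atom away from C7, which takes the second new bond, C7-O1. In the drawn product, C4-C7 and C9-O1 each drop to a single bond. The product as drawn holds a four-membered ring with one oxygen in it, and the methyl or fluoro group stays on a ring carbon.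

From these structures one would expect the attack of O1 on C7 to be the decisive event. The forecaster reasoned that fluorine would draw electron density away and leave C7 more eager for the lone pair of O1. A methyl group would do the opposite and make C7 a poorer electrophile. The forecaster reasoned further that negative charge would collect on C4. Fluorine should stabilise such a charge, and methyl should raise its energy. Both effects should point the same way. The forecaster concluded that the fluoro member would have the lower barrier, and it guessed a size for the gap between the two.

What follows is electronic energy at ωB97M-V/def2-TZVP on geometries from B3LYP-D3(BJ)/def2-SVP in the gas phase wherever nothing else is named, with each barrier counted from the separated molecules. The blind forecast that the fluoro member would have the lower barrier holds: the barrier in electronic energy above the separated molecules at ωB97M-V/def2-TZVP//B3LYP-D3(BJ)/def2-SVP in the gas phase for the fluoro member, 11.0 kcal/mol, is lower than that for the methyl member, 22.3 kcal/mol. As to the size, the blind forecast of 4.0 kcal/mol for the gap by which the fluoro member would lie below the other, both barriers taken in electronic energy above the separated molecules at ωB97M-V/def2-TZVP//B3LYP-D3(BJ)/def2-SVP in the gas phase, came out 7.3 kcal/mol too small. With the fluoro group swapped for the methyl group on C4, the barrier in electronic energy above the separated molecules at ωB97M-V/def2-TZVP//B3LYP-D3(BJ)/def2-SVP in the gas phase of the methyl member lies 11.3 kcal/mol above that of the fluoro member.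

What do the two saddle points look like? The charges are IAO charges and the bond orders are of Wiberg's kind, in the IAO basis, at B3LYP-D3(BJ)/def2-SVP. The group stands on C4, and the bond to ask about next is C4-C9; then comes C7-O1. The optimised structures have lengths of 2.36 Å for C4-C9 and 1.87 Å for C7-O1 at the transition state of the fluoro member and lengths of 2.36 Å for C4-C9 and 1.75 Å for C7-O1 at the transition state of the methyl member. The two members are about the same in the C4-C9 distance, the charge on C9 and the charge on O1, all at the transition state. At C4, the atom that bears the group, the charge on C4 at the transition state of the fluoro member, -0.03 e, is more positive than that at the transition state of the methyl member, -0.28 e. At C7, one bond along, the charge on C7 at the transition state of the fluoro member, 0.41 e, is more negative than that at the transition state of the methyl member, 0.44 e. On the position along the path, the transition state is early in both members.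

Where does the step end? Both products hold the new ring, `CC(C)OC[C@@H]1OC(=O)[C@@H]1C` and `CC(C)OC[C@H]1OC(=O)[C@H]1F`, and the reaction energy in electronic energy between the separate, relaxed molecules of the two sides at ωB97M-V/def2-TZVP//B3LYP-D3(BJ)/def2-SVP in the gas phase for the fluoro member, -46.5 kcal/mol, is lower than that for the methyl member, -36.7 kcal/mol. A second pair of barriers stands beside the first: the barrier in electronic energy above the separated molecules at B3LYP-D3(BJ)/def2-SVP in the gas phase for the fluoro member, 6.9 kcal/mol, is lower than that for the methyl member, 18.1 kcal/mol.

Does the C7-O1 distance at the transition state go along with the barrier here?

In this pair the lower barrier in electronic energy above the separated molecules at ωB97M-V/def2-TZVP//B3LYP-D3(BJ)/def2-SVP in the gas phase goes with the longer C7-O1 distance at the transition state.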